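`O=[C:1]1[CH:2]=[C:8](Br)[CH2:3]1`

The ring in this case holds four carbon atoms, and what sits on each of them can be read from the drawing. Going round the ring, the atoms are C1, C2, C8 and C3. C1 carries the carbonyl oxygen. Its two ring neighbours are C2, a carbon with one hydrogen, and C3, a methylene carbon. The bromine atom stands on C8, across the ring from C1. C8 is joined to C2 by the ring's double bond and to C3 by a single bond. The bond that breaks joins the carbonyl carbon to the methylene carbon, and the bromine stands on neither of these two atoms; it sits on a ring neighbour of C3.

The reaction as drawn is `O=[C:1]1[CH:2]=[C:8](Br)[CH2:3]1>>O=[C:1]=[CH:2][C:8](Br)=[CH2:3]`.

As drawn, from left to right, this step is an electrocyclic ring opening of a cyclobutenone to a vinylketene.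

C1-C3 breaks and the ring opens. In the drawing, C2-C8 drops to a single bond, while C1-C2 rises to a double bond and C8-C3 rises to a double bond. In the open form C1 carries two double bonds, one to the oxygen and one to C2. C8 keeps its bromine, C2 keeps its hydrogen, and C3 is a methylene end on C8.

What the drawing leaves open is the course of this change along the path: how long C1-C3 has become at a given point, where the transition state lies, how high it stands and how far the bond change has come there.

For the energies that now enter, unless something else is named, barriers are counted from the minimum at the reactant end of the path and given in electronic energy, in the gas phase, at B3LYP-D3(BJ)/def2-SVP. For the bonds, bond orders are Wiberg bond orders in the IAO basis and charges are IAO charges.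

How long is C1-C3 as the path nears its transition state? 49% into the stretch of the path in which the bonds change, the electronic energy at B3LYP-D3(BJ)/def2-SVP in the gas phase stands at 22.8 kcal/mol above the minimum at the reactant end of the path; C1-C3 is 2.06 Å long (bond order 0.49).

Where in the stretch does C1-C3 reach the midpoint of its change? C1-C3 reaches half of its change at 50% of the stretch of the path in which the bonds change.

Where does the transition state lie? 54% of that stretch lies before the transition state.

How high does it stand? It carries a barrier of 23.2 kcal/mol at B3LYP-D3(BJ)/def2-SVP in the gas phase, in electronic energy, above the minimum at the reactant end of the path, next to a barrier of 26.4 kcal/mol at ωB97M-V/def2-TZVP//B3LYP-D3(BJ)/def2-SVP in the gas phase, in electronic energy, above the minimum at the reactant end of the path.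

How far has the bond change come at that saddle point? Judged by how far the bond change has come at the transition state, 56% (under 40% early, over 60% late), the transition state is central; the per cent of the stretch says where it lies on the way, which is another measure. The path runs in one stage.

What remains of C1-C3 past the transition state? 76% into the stretch of the path in which the bonds change, the electronic energy at B3LYP-D3(BJ)/def2-SVP in the gas phase stands at 18.5 kcal/mol above the minimum at the reactant end of the path; C1-C3 is 2.29 Å long (bond order 0.22). The path goes on beyond the point at 76% of that stretch: the energy there is still 20.4 kcal/mol above the minimum at the product end of the path. For the step as a whole the calculation finds a -1.9 kcal/mol reaction energy at B3LYP-D3(BJ)/def2-SVP in the gas phase, in electronic energy, between the minima at the two ends of the path.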